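Which bonds have to be made, and which have to be broken, in `[CH2:8]=[CH:4][CH:9]=[CH2:7].C[C:1](C=O)=[CH2:6]>>C[C@@:1]1(C=O)[CH2:7][CH:9]=[CH:4][CH2:8][CH2:6]1`? As drawn, from left to right, this step is a Diels-Alder reaction.

Take the new bonds to begin with: C8-C6 forms and C7-C1 forms. What has to be broken? No bond is lost outright; three double bonds each give up their double character instead.

Now look at each molecule. On the left you have butadiene, `[CH2:8]=[CH:4][CH:9]=[CH2:7]`, an open chain of four carbons: C8 is doubly bonded to C4, C4 singly bonded to C9, and C9 doubly bonded to C7. C8 and C7 are its two methylene ends, and C4 and C9 each carry one hydrogen. Its partner is methacrolein, `[CH2:6]=[C:1](C)C=O`, with a double bond between C1 and C6. C6 is a bare methylene end with two hydrogens. C1 carries two groups, a methyl group and an aldehyde group.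

What happens to the chain? C8-C4 drops to a single bond, C9-C7 drops to a single bond, and C4-C9 rises to a double bond. In the partner, C6-C1 drops to a single bond. And the aldehyde group? Its carbon-oxygen double bond appears unchanged on both sides of the arrow.

The product, `C[C@@:1]1(C=O)[CH2:7][CH:9]=[CH:4][CH2:8][CH2:6]1`, has a new ring of six carbons with its one ring double bond at C4-C9. C1 now bears four carbons: the methyl group, the aldehyde carbon, C6 and C7. The transition state here is the endo one, with the diene s-cis, and at that saddle point the reacting atoms form a ring of six atoms.

Barriers from the separated molecules, in electronic energy, in the gas phase, on geometries optimised at B3LYP-D3(BJ)/def2-SVP.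

From B3LYP-D3(BJ)/def2-SVP to B3LYP-D3(BJ)/def2-TZVP this step's barrier goes from 12.5 kcal/mol to 16.4 kcal/mol: by +3.9 kcal/mol.

Over 3,831 steps of the class, computed alike, that change has a median of +4.1 kcal/mol; its middle eight tenths run from +3.3 kcal/mol to +5.1 kcal/mol: this step lies inside that span.

The barrier at B3LYP-D3(BJ)/def2-SVP with the class's median added came within 1.0 kcal/mol of the barrier at B3LYP-D3(BJ)/def2-TZVP in eight of ten or more of these steps: allow for as much on a next step of the class.

Held against this step: the sum, 16.6 kcal/mol, lies 0.2 kcal/mol from the barrier at B3LYP-D3(BJ)/def2-TZVP, 16.4 kcal/mol: inside the allowance.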